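`CC(C)(C)/[CH:8]=[CH:9]/C(=[OH+])[C:3](F)=[CH2:2]`

Which bonds have to be made and broken among C2, C3, C8 and C9 as you read `CC(C)(C)/[CH:8]=[CH:9]/C(=[OH+])[C:3](F)=[CH2:2]>>CC(C)(C)[C@H:8]1[CH2:2][C+:3](F)C(O)=[CH:9]1`? The step drawn here, read from left to right, is a Nazarov cyclisation. Take the left-hand side. What is this molecule? It is a cation, a ketone protonated at its oxygen, and the positive charge is drawn on that oxygen. The central carbon, which carries the oxygen and has no label, holds two arms. In one arm, C3 bears a fluorine atom and is double-bonded to C2, a methylene end with two hydrogens. In the other arm, C9 bears one hydrogen and is attached to the central carbon, while C8 bears one hydrogen and a tert-butyl group, and these two atoms share a double bond. Which atoms meet? C2 and C8, the outer ends of the two arms. What changes, then? You make one bond, C2-C8, and you break none. C2-C3 drops to a single bond. C9-C8 drops to a single bond. What is new on the right-hand side? You now have a five-membered ring of C2, C3, the central carbon, C9 and C8, closed by the new bond. C8 is a stereocentre bearing the tert-butyl group and its hydrogen. C2 is a ring methylene. C3 bears the fluorine atom and, as drawn, the positive charge. The central carbon bears a neutral hydroxyl group and a double bond to C9, which keeps its hydrogen. Counted from the reactant at its lowest located minimum: electronic energies, gas phase, geometries from B3LYP-D3(BJ)/def2-SVP throughout. 22.1 kcal/mol at B3LYP-D3(BJ)/def2-SVP, 20.2 kcal/mol at ωB97M-V/def2-TZVP: this step's barrier moves by -1.9 kcal/mol between the two. Among the 130 steps of its class computed alike the median move is -1.2 kcal/mol; between -3.5 kcal/mol and +0.6 kcal/mol lie eight of ten: this step lies inside that span. For a next step of this class computed alike: add the class's median to the barrier at B3LYP-D3(BJ)/def2-SVP and allow for 2.3 kcal/mol: in eight of ten or more of these steps the sum lay that near the barrier at ωB97M-V/def2-TZVP. On this step itself 22.1 kcal/mol with the median added gives 20.9 kcal/mol, 0.7 kcal/mol from the 20.2 kcal/mol at ωB97M-V/def2-TZVP: within that allowance; taken as it is, the barrier at B3LYP-D3(BJ)/def2-SVP misses that at ωB97M-V/def2-TZVP by 1.9 kcal/mol; this step is itself among the 130 steps counted.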